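Question: in the step `c1ccc(/[CH:7]=[CH:6]/[CH:1]=[CH:2]/COC[CH:5]=[CH2:8])nc1>>c1ccc([C@@H:7]2[CH2:8][C@@H:5]3COC[C@@H:2]3[CH:1]=[CH:6]2)nc1`, which bonds are new on the product side, which are lost, and what stands at the reacting atoms?

As drawn, from left to right, this step is an intramolecular Diels-Alder reaction.

In the reactant `[CH2:8]=[CH:5]COC/[CH:2]=[CH:1]/[CH:6]=[CH:7]/c1ccccn1`, C7 carries one hydrogen and a pyridine ring, bonded through the ring carbon next to the nitrogen. C7 is double-bonded to C6, C6 is singly bonded to C1, and C1 is double-bonded to C2; these four carbons make up the diene, and both of its double bonds are drawn trans. C6 and C1 each carry one hydrogen. C2 carries one hydrogen and a methylene group, whose carbon is bonded to an ether oxygen. A second methylene group links that oxygen to C5, which makes a chain of three atoms between C2 and C5. C5 is double-bonded to C8, a methylene end.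

The product `[CH:6]1=[CH:1][C@H:2]2COC[C@H:5]2[CH2:8][C@H:7]1c1ccccn1` consists of two fused rings with the pyridine ring as a substituent. The new bond C2-C5 closes a five-membered ring of C2, C5, the two methylene carbons and the oxygen. The new bond C7-C8 closes a six-membered ring of carbons C7, C8, C5, C2, C1 and C6. C2-C1, C6-C7 and C5-C8 each drops to a single bond, and C1-C6 rises to a double bond. The two rings share C2-C5. C2, C5 and C7 are stereocentres as drawn.

By reaction energy is meant the difference between the reactant and the product, each at its lowest located minimum; the comparison is of electronic energies in the gas phase; both levels are run on one set of geometries, from B3LYP-D3(BJ)/def2-SVP.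

This step's reaction energy is -32.3 kcal/mol at M06-2X/def2-TZVP and -36.6 kcal/mol at ωB97M-V/def2-TZVP: the reaction energy shifts by -4.3 kcal/mol.

In this class, with 360 steps counted, the median shift is -3.2 kcal/mol, with eight of ten between -4.0 kcal/mol and -2.5 kcal/mol; among those counted, this step lies under that span.

As to a further step of the class, the estimate of the reaction energy at ωB97M-V/def2-TZVP is the value at M06-2X/def2-TZVP less 3.2 kcal/mol, allowing 0.8 kcal/mol, as far as that span reaches from the median; it is the shift's spread that the margin measures: how near either level comes to the true value is another matter.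

On this step: -32.3 kcal/mol less 3.2 kcal/mol gives -35.5 kcal/mol; the calculation at ωB97M-V/def2-TZVP has -36.6 kcal/mol, a gap of 1.1 kcal/mol, outside the margin.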